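`CC[CH:2]=[N+:6]=[N-:9].C1COC([C:5]#[N:8])O1`

The ring in which the bonds change has five atoms, C2, N6, N9, N8 and C5, and the reaction as drawn shows where they come from: `CC[CH:2]=[N+:6]=[N-:9].C1COC([C:5]#[N:8])O1>>CC[C@H:2]1[N:6]=[N:9][N:8]=[C:5]1C1OCCO1`. In `CC[CH:2]=[N+:6]=[N-:9]` the chain C2, N6, N9 carries its formal charges on N6 and N9, and in `[N:8]#[C:5]C1OCCO1` the cyano group supplies C5 and N8. Two bonds form, C2-C5 and N9-N8. C2-N6 drops to a single bond, and C5-N8 goes from a triple bond to a double bond as drawn. As drawn, from left to right, this step is a 1,3-dipolar cycloaddition of a diazo compound to a cyano group.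

As somebody planning a reaction, I ask two things here. How high is the saddle point that the two molecules have to pass? And when a colleague quotes the barrier, which of several correct numbers for that one saddle point is meant?

Here the level is ωB97M-V/def2-TZVP//B3LYP-D3(BJ)/def2-SVP in the gas phase, energies are told in electronic energy and a barrier is measured from the separated molecules, save where something else is named. On that footing the climb comes to a barrier of 14.2 kcal/mol at ωB97M-V/def2-TZVP//B3LYP-D3(BJ)/def2-SVP in the gas phase, in electronic energy, above the separated molecules. That is the bare electronic figure, and the other kinds of energy start from it.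

Zero-point energy is the next kind, and with it the calculation has a barrier of 15.7 kcal/mol at ωB97M-V/def2-TZVP//B3LYP-D3(BJ)/def2-SVP in the gas phase, in electronic energy with zero-point energy, above the separated molecules.

The enthalpy of activation is the difference in heat content between the saddle point and the separated molecules. For this step the calculation reports a barrier of 15.0 kcal/mol at ωB97M-V/def2-TZVP//B3LYP-D3(BJ)/def2-SVP in the gas phase, in enthalpy, above the separated molecules. At B3LYP-D3(BJ)/def2-SVP in the gas phase, enthalpy in place of electronic energy moves the barrier, counted from the separated molecules, by 0.8 kcal/mol: the two values count as about the same.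

Taken with harmonic modes, the saddle point carries a barrier of 28.9 kcal/mol at ωB97M-V/def2-TZVP//B3LYP-D3(BJ)/def2-SVP in the gas phase, in free energy (harmonic, 1 atm), above the separated molecules. At B3LYP-D3(BJ)/def2-SVP in the gas phase, free energy (harmonic, 1 atm) in place of electronic energy raises the barrier, counted from the separated molecules, by 14.7 kcal/mol. A second treatment of the low modes gives a barrier of 29.2 kcal/mol at ωB97M-V/def2-TZVP//B3LYP-D3(BJ)/def2-SVP in the gas phase, in free energy (low modes after Grimme, 1 atm), above the separated molecules.

The standard state is the last setting to turn. With harmonic modes it gives a barrier of 27.0 kcal/mol at ωB97M-V/def2-TZVP//B3LYP-D3(BJ)/def2-SVP in the gas phase, in free energy (harmonic, 1 M), above the separated molecules. With the Grimme treatment it gives a barrier of 27.3 kcal/mol at ωB97M-V/def2-TZVP//B3LYP-D3(BJ)/def2-SVP in the gas phase, in free energy (low modes after Grimme, 1 M), above the separated molecules.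

Where does the step lead? The drawn product is `CC[C@H:2]1[N:6]=[N:9][N:8]=[C:5]1C1OCCO1`, with C2-C5 and N9-N8 closing the ring. The step shows a reaction energy of -9.9 kcal/mol at B3LYP-D3(BJ)/def2-SVP in the gas phase, in electronic energy, between the minima at the two ends of the path. It shows a reaction energy of -15.4 kcal/mol at ωB97M-V/def2-TZVP//B3LYP-D3(BJ)/def2-SVP in the gas phase, in electronic energy, between the minima at the two ends of the path.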